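The ring of `C[C:5]1(C)[CH2:4][N:2](c2c(F)c(F)c(F)c(F)c2F)[C:8]1=O` has four atoms. N2 carries a pentafluorophenyl ring and is bonded to the carbonyl carbon C8 and to the methylene carbon C4; C5, which bears two methyl groups, stands between C4 and C8. The reaction as drawn is `C[C:5]1(C)[CH2:4][N:2](c2c(F)c(F)c(F)c(F)c2F)[C:8]1=O>>C[C:5](C)=[CH2:4].O=[C:8]=[N:2]c1c(F)c(F)c(F)c(F)c1F`. As drawn, from left to right, this step is a [2+2] cycloreversion of a beta-lactam to an alkene and an isocyanate. Two bonds break, C5-C8 and C4-N2. C5-C4 rises to a double bond in `C=C(C)C`, and N2-C8 rises to a double bond in `O=[C:8]=[N:2]c1c(F)c(F)c(F)c(F)c1F`, which keeps the pentafluorophenyl ring on N2 and the oxygen on C8.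

One saddle point lies between these two ends, and its height can be quoted in several ways. How high is it in bare electronic energy? Where does it stand once vibrations and temperature enter the count? What does the choice of standard state do to a free energy? And how far does the number move when the structures stay fixed and only the method behind the energy is exchanged?

Every figure needs a stated convention: here the level is ωB97M-V/def2-TZVP//B3LYP-D3(BJ)/def2-SVP in the gas phase, energies are told in electronic energy and a barrier is measured from the reactant at its lowest located minimum, save where something else is named. The starting figure for the step is a barrier of 54.7 kcal/mol at ωB97M-V/def2-TZVP//B3LYP-D3(BJ)/def2-SVP in the gas phase, in electronic energy, above the reactant at its lowest located minimum.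

Zero-point motion comes in next, and the saddle point then has a barrier of 51.9 kcal/mol at ωB97M-V/def2-TZVP//B3LYP-D3(BJ)/def2-SVP in the gas phase, in electronic energy with zero-point energy, above the reactant at its lowest located minimum. Enthalpy comes after that, with a barrier of 52.1 kcal/mol at ωB97M-V/def2-TZVP//B3LYP-D3(BJ)/def2-SVP in the gas phase, in enthalpy, above the reactant at its lowest located minimum. Free energy gives the saddle point a barrier of 51.5 kcal/mol at ωB97M-V/def2-TZVP//B3LYP-D3(BJ)/def2-SVP in the gas phase, in free energy (harmonic, 1 atm), above the reactant at its lowest located minimum. As a shift, at B3LYP-D3(BJ)/def2-SVP in the gas phase, free energy (harmonic, 1 atm) in place of electronic energy lowers the barrier, counted from the reactant at its lowest located minimum, by 3.2 kcal/mol. Treating the low modes after Grimme leaves the saddle point with a barrier of 51.7 kcal/mol at ωB97M-V/def2-TZVP//B3LYP-D3(BJ)/def2-SVP in the gas phase, in free energy (low modes after Grimme, 1 atm), above the reactant at its lowest located minimum. The standard state fixes the pressure or concentration at which each species is taken to be when its free energy is counted. With concentration as the reference, the harmonic treatment comes to a barrier of 51.5 kcal/mol at ωB97M-V/def2-TZVP//B3LYP-D3(BJ)/def2-SVP in the gas phase, in free energy (harmonic, 1 M), above the reactant at its lowest located minimum. On that same reference, the low-mode treatment comes to a barrier of 51.7 kcal/mol at ωB97M-V/def2-TZVP//B3LYP-D3(BJ)/def2-SVP in the gas phase, in free energy (low modes after Grimme, 1 M), above the reactant at its lowest located minimum.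

Now the structures stay as they are while the method is exchanged. Keeping the structures of the saddle point and of the minima on both sides as B3LYP-D3(BJ)/def2-SVP gave them, the barrier in electronic energy above the reactant at its lowest located minimum in the gas phase is 52.5 kcal/mol at B3LYP-D3(BJ)/def2-SVP, 50.2 kcal/mol at B3LYP/6-31G(d), 58.1 kcal/mol at PBE0-D3(BJ)/def2-SVP, 55.8 kcal/mol at ωB97X-D/6-311+G(d,p) and 54.7 kcal/mol at ωB97M-V/def2-TZVP. Counted against the method that produced the geometries, going from B3LYP-D3(BJ)/def2-SVP to B3LYP/6-31G(d)//B3LYP-D3(BJ)/def2-SVP, in electronic energy in the gas phase, lowers the barrier, counted from the reactant at its lowest located minimum, by 2.3 kcal/mol. Next, going from B3LYP-D3(BJ)/def2-SVP to PBE0-D3(BJ)/def2-SVP//B3LYP-D3(BJ)/def2-SVP, in electronic energy in the gas phase, raises the barrier, counted from the reactant at its lowest located minimum, by 5.6 kcal/mol. In the same comparison, going from B3LYP-D3(BJ)/def2-SVP to ωB97X-D/6-311+G(d,p)//B3LYP-D3(BJ)/def2-SVP, in electronic energy in the gas phase, raises the barrier, counted from the reactant at its lowest located minimum, by 3.3 kcal/mol.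

Where does the step lead? The path ends with a reaction energy of 7.8 kcal/mol at B3LYP-D3(BJ)/def2-SVP in the gas phase, in electronic energy, between the minima at the two ends of the path. The same path has a reaction energy of 10.1 kcal/mol at ωB97M-V/def2-TZVP//B3LYP-D3(BJ)/def2-SVP in the gas phase, in electronic energy, between the minima at the two ends of the path.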